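Study note, one step to keep straight: `FC(F)(F)/[CH:3]=[CH:7]/COC/[CH:8]=[CH:9]/[CH:4]=[CH2:2]>>FC(F)(F)[C@H:3]1[CH2:2][CH:4]=[CH:9][C@H:8]2COC[C@@H:7]21`. The step drawn here, read from left to right, is an intramolecular Diels-Alder reaction.

Groups at the reacting atoms, as drawn: C3 bears the trifluoromethyl group, while C7 and C8 each bear a methylene of one tether, with the ether oxygen between those two methylenes. That tether is three atoms long and links C7 to C8. C2 is a bare methylene end with no substituent. C4 and C9 each hold one hydrogen. The reactant is a single open-chain ether with two arms: one arm carries the alkene C3-C7, and the other carries the conjugated diene running C8, C9, C4, C2. The product is also a single molecule, a fused bicyclic ether, with the trifluoromethyl group still on C3. Two new carbon-carbon single bonds appear: C2-C3 forms, and C7-C8 forms. C3-C7, C8-C9 and C2-C4 each drop to a single bond. C4-C9 rises to a double bond, the one carbon-carbon double bond in the product. The all-carbon ring is six-membered and runs C2, C3, C7, C8, C9, C4. The second ring is five-membered, contains the oxygen and shares C7-C8 with the carbocycle. The product drawing specifies the configuration at three stereocentres: C3, C7 and C8.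

For both reaction energies the reactant side's energy is taken off the product side's: a difference between the reactant and the product, each at its lowest located minimum; geometries, harmonic frequencies and energies are all computed at B3LYP-D3(BJ)/def2-SVP in the gas phase; the class is one in which one molecule becomes another. The electronic reaction energy of this step, -35.2 kcal/mol, becomes -30.9 kcal/mol with zero-point energy: the correction amounts to +4.3 kcal/mol. Zero-point energy is what vibrations hold even at absolute zero; the number of molecules stays the same, so no free motion is traded for vibration: the correction comes from vibrations that have grown stiffer or softer. Over all 14,077 computed steps in which one molecule becomes another, whatever their class, none larger than 26 non-hydrogen atoms, the median correction is 0.0 kcal/mol, four in five from -0.9 kcal/mol to +1.8 kcal/mol; for a step whose class is not counted, that gives: the electronic reaction energy as it stands, margin 1.8 kcal/mol. Set apart as this class, 360 counted steps show a median correction of +4.1 kcal/mol, with +3.6 kcal/mol to +4.6 kcal/mol for four in five; this step's own correction lies inside that range. For a further step of the class: add 4.1 kcal/mol to its electronic reaction energy to obtain the one with zero-point energy; margin 0.5 kcal/mol, as far as that range reaches from the median; what the margin covers is the correction's spread, not the error of a reaction energy. Here the rule by the count of molecules leaves -35.2 kcal/mol as it stands, and the calculation gives -30.9 kcal/mol: a gap of 4.3 kcal/mol, outside that rule's margin of 1.8 kcal/mol. The class's rule yields -35.2 kcal/mol plus 4.1 kcal/mol, that is -31.1 kcal/mol, and leaves 0.2 kcal/mol to the computed -30.9 kcal/mol: inside the class's margin of 0.5 kcal/mol; on this step the class's rule is the closer of the two.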